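Take `N[C:1]#[N:7].C[CH:9]([N:6](N)N)[CH3:5]>>C[CH:9]=[CH2:5].N/[C:1](=[N:7]/[H])[N:6](N)N`: N6-C1 forms, N7-H5 forms, C5-H5 breaks and C9-N6 breaks. That makes two bonds made and two broken, and you have two further bonds to watch. C1-N7 drops to a double bond from the triple bond you see on the left, and C9-C5 rises to a double bond. What is travelling? Read it off the drawing: N6 carries two amino groups and passes from C9 to C1, and H5 passes from C5 to N7. At the saddle point the reacting atoms form a ring of six atoms: N6, C1, N7, H5, C5 and C9.

That saddle point and the minima on both sides were optimised at B3LYP-D3(BJ)/def2-SVP, and every other level you meet in this case is a single point on those geometries. Two questions stand open. How high is the barrier at each level? And how far does the number at M06-2X/def2-TZVP or at ωB97M-V/def2-TZVP lie from the number at the level of the geometry?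

You need the convention now: the level is B3LYP-D3(BJ)/def2-SVP in the gas phase and the energies are given in electronic energy, unless something else is named; a barrier is counted from the separated molecules. How high is the saddle point, then? The calculation arrives at a barrier in electronic energy above the separated molecules at B3LYP-D3(BJ)/def2-SVP in the gas phase that comes to 48.0 kcal/mol. Single points on those structures give a barrier in electronic energy above the separated molecules at M06-2X/def2-TZVP//B3LYP-D3(BJ)/def2-SVP in the gas phase that comes to 57.4 kcal/mol. The next level in line brings a barrier in electronic energy above the separated molecules at ωB97M-V/def2-TZVP//B3LYP-D3(BJ)/def2-SVP in the gas phase that comes to 57.0 kcal/mol.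

And the two sides of the reaction? Here the calculation has a reaction energy in electronic energy between the separate, relaxed molecules of the two sides at B3LYP-D3(BJ)/def2-SVP in the gas phase that comes to -5.1 kcal/mol. The first single point gives a reaction energy in electronic energy between the separate, relaxed molecules of the two sides at M06-2X/def2-TZVP//B3LYP-D3(BJ)/def2-SVP in the gas phase that comes to -1.3 kcal/mol. The second one gives a reaction energy in electronic energy between the separate, relaxed molecules of the two sides at ωB97M-V/def2-TZVP//B3LYP-D3(BJ)/def2-SVP in the gas phase that comes to -2.2 kcal/mol.

Now back to the barrier, and to your second question, with the levels in the same order. Set against B3LYP-D3(BJ)/def2-SVP, M06-2X/def2-TZVP//B3LYP-D3(BJ)/def2-SVP raises the barrier, counted from the separated molecules, by 9.3 kcal/mol, both in electronic energy in the gas phase. For the remaining level, set against B3LYP-D3(BJ)/def2-SVP, ωB97M-V/def2-TZVP//B3LYP-D3(BJ)/def2-SVP raises the barrier, counted from the separated molecules, by 9.0 kcal/mol, both in electronic energy in the gas phase.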